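In `Br[C:7]1=[CH:3][CH2:6][CH2:1]1>>Br[C:7]([CH:3]=[CH2:6])=[CH2:1]`, bromine is the one substituent on the ring, and it sits on C7, a reacting atom at one end of the ring's double bond. Across that double bond stands C3, which carries one hydrogen. C1, bonded to C7, and C6, bonded to C3, are methylene carbons with two hydrogens each, and they are also bonded to each other. As drawn, from left to right, this step is an electrocyclic ring opening of a cyclobutene.

The ring of the reactant holds four carbon atoms, with three single bonds and one double bond. Nothing comes in from outside and nothing leaves: reactant and product are isomers, with the same four carbons, the same five hydrogens and the same bromine. Every hydrogen stays on the carbon that holds it in the reactant, and the bromine stays on C7.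

C6-C1, the bond between the two methylene carbons, breaks, and the ring opens there. It is the one bond lost in this step. No two atoms that were apart in the reactant become bonded: the other three ring bonds stay as links of the carbon chain and change in order alone. C6-C3 rises to a double bond. C7-C1 rises to a double bond. C3-C7 drops to a single bond.

The product is an open chain of four carbons, in the sequence C1, C7, C3, C6, with a double bond at each end of the chain. C7 now bears the bromine and the methylene end C1, and C3 bears its hydrogen and the methylene end C6.

Electronic energies in the gas phase, barriers from the reactant at its lowest located minimum; both levels on geometries from B3LYP-D3(BJ)/def2-SVP. This step's barrier is 37.7 kcal/mol at M06-2X/def2-TZVP and 37.6 kcal/mol at ωB97M-V/def2-TZVP: it moves by -0.1 kcal/mol. Of its class 208 steps are computed alike: for them that move has a median of +0.3 kcal/mol, and eight of ten lie between 0.0 kcal/mol and +0.9 kcal/mol: this step lies under the lower end of that span. Between M06-2X/def2-TZVP and ωB97M-V/def2-TZVP the class's median move is small, +0.3 kcal/mol: on a next step of this class computed alike it is the allowance that counts: 0.6 kcal/mol around the barrier at M06-2X/def2-TZVP with the median added, as in eight of ten or more of these steps. For this step too the sum came within the allowance: 38.0 kcal/mol, 0.4 kcal/mol from its barrier at ωB97M-V/def2-TZVP.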